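Reading the drawing `COC(=O)C[C-:8]([N+:3]#[C:1]C)[CH:7]=[C:9](C)[CH3:5]>>COC(=O)C[C:8](/[N:3]=[CH:1]/C)=[CH:7]/[C:9](C)=[CH2:5]` for the groups at the reacting atoms: C1 carries a methyl group and is bonded to N3; C5 is a methyl carbon on C9, and C9 carries a second methyl group; C7 carries one hydrogen; C8 carries N3, C7 and a methylene group that leads to the methyl ester.

The step drawn here, read from left to right, is a [1,6] shift of hydrogen from a methyl group, cis to the dipole on the far carbon of the vinyl group, to the nitrile carbon of a C-vinyl nitrile ylide, giving a 2-azatriene.

The left-hand molecule is the ylide, with a formal positive charge on N3, a formal negative charge on C8, and a triple bond between N3 and C1. The right-hand molecule is neutral and has no formal charges. H5 passes from C5 to C1: H5-C5 breaks and H5-C1 forms. C5-C9 rises to a double bond, C9-C7 drops to a single bond, and C7-C8 rises to a double bond. In the product the bond between N3 and C1 is drawn double, C1 carries the former H5 beside its methyl group, and C5 is a terminal methylene carbon.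

Barriers are heights above the reactant at its lowest located minimum; nothing was optimised in a solvent model: the gas-phase geometries are kept, and the energy in such a model is computed on them as they are; the barriers told here are electronic energies, all at B3LYP-D3(BJ)/def2-SVP.

This step's barrier stands at 11.8 kcal/mol in the gas phase and at 12.3 kcal/mol in a conductor-like polarizable continuum model of toluene: a change of +0.5 kcal/mol.

Among the steps counted for the class, 166 in all, a median shift of +0.6 kcal/mol is found, and a span of +0.4 kcal/mol to +0.8 kcal/mol for eight of ten; this step, itself counted, lies within that span.

Where a further step of this class comes in, add 0.6 kcal/mol to the value in the gas phase, and the result estimates that step's barrier in the conductor-like model of toluene, plus or minus 0.2 kcal/mol, the span's greatest distance from the median; the margin takes up the spread of the shift: how near a continuum model comes to a real solvent is another matter.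

For the step at hand, 11.8 kcal/mol plus 0.6 kcal/mol gives 12.4 kcal/mol; in the conductor-like model of toluene the calculation finds 12.3 kcal/mol; the gap, 0.1 kcal/mol, lies inside the margin; had nothing been added, 0.5 kcal/mol would lie between the two.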